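`C[S@@:4](=[O:7])[CH2:2]/[CH:5]=[CH:8]/c1cccc(F)c1`

A: The ring of reacting atoms at the saddle point has five members, S4, O7, C8, C5 and C2, and it belongs to the step `C[S@@:4](=[O:7])[CH2:2]/[CH:5]=[CH:8]/c1cccc(F)c1>>C[S:4][O:7][C@@H:8](c1cccc(F)c1)[CH:5]=[CH2:2]`.

B: What do the structures show on the left?

A: S4 carries a methyl group and the oxygen O7, and it is bonded to the methylene carbon C2. C2 is joined to C5, and C5 is double-bonded to C8, which holds the fluorophenyl ring.

B: And on the right?

A: O7 is now bonded to C8, and S4 keeps its methyl group and O7. C8-O7 forms and C2-S4 breaks. C8-C5 drops to a single bond, C5-C2 rises to a double bond, and S4-O7 drops to a single bond.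

A: The step drawn here, read from left to right, is a [2,3]-sigmatropic rearrangement of an allylic sulfoxide or selenoxide (the Mislow-Evans type).

B: Where do the geometries come from?

A: The saddle point and the minima on both sides were optimised at B3LYP-D3(BJ)/def2-SVP. Every other level here is a single point on those geometries.

B: Two questions are open, then. How high is the barrier at each level? And how far does each single point lie from the geometry's own level?

A: here the level is B3LYP-D3(BJ)/def2-SVP in the gas phase, energies are told in electronic energy and a barrier is measured from the reactant at its lowest located minimum, save where something else is named. The calculation gives the step a barrier that comes to 12.4 kcal/mol in electronic energy above the reactant at its lowest located minimum at B3LYP-D3(BJ)/def2-SVP in the gas phase.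

B: And the first single point?

A: It yields a barrier that comes to 24.9 kcal/mol in electronic energy above the reactant at its lowest located minimum at M06-2X/def2-TZVP//B3LYP-D3(BJ)/def2-SVP in the gas phase.

B: The second?

A: There the step has a barrier that comes to 20.3 kcal/mol in electronic energy above the reactant at its lowest located minimum at ωB97X-D/6-311+G(d,p)//B3LYP-D3(BJ)/def2-SVP in the gas phase.

B: What about the two ends of the path? Does the step release energy or cost energy at each level?

A: The geometry's own level has a reaction energy that comes to -5.2 kcal/mol in electronic energy between the reactant and the product, each at its lowest located minimum at B3LYP-D3(BJ)/def2-SVP in the gas phase. The first single point has a reaction energy that comes to 2.0 kcal/mol in electronic energy between the reactant and the product, each at its lowest located minimum at M06-2X/def2-TZVP//B3LYP-D3(BJ)/def2-SVP in the gas phase. The second has a reaction energy that comes to -3.6 kcal/mol in electronic energy between the reactant and the product, each at its lowest located minimum at ωB97X-D/6-311+G(d,p)//B3LYP-D3(BJ)/def2-SVP in the gas phase.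

B: Now the barriers again: how far does each single point lie from the geometry's own level?

A: Set against B3LYP-D3(BJ)/def2-SVP, M06-2X/def2-TZVP//B3LYP-D3(BJ)/def2-SVP raises the barrier, counted from the reactant at its lowest located minimum, by 12.5 kcal/mol; both barriers are in electronic energy in the gas phase.

B: And the second single point?

A: Set against B3LYP-D3(BJ)/def2-SVP, ωB97X-D/6-311+G(d,p)//B3LYP-D3(BJ)/def2-SVP raises the barrier, counted from the reactant at its lowest located minimum, by 7.9 kcal/mol; both barriers are in electronic energy in the gas phase.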